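We start at the reactant end of the path, with every bond still as drawn on the left of the board. The step we want to follow is `C/[N+:4]([CH2-:9])=[CH:6]\c1ccccc1.C[C:5]#[CH:7]>>C[N:4]1[CH2:9][C:5](C)=[CH:7][C@H:6]1c1ccccc1`. The step drawn here, read from left to right, is a 1,3-dipolar cycloaddition of an azomethine ylide to an alkyne.

Let us read the left side atom by atom. In `[CH2-:9]/[N+:4](C)=[CH:6]/c1ccccc1`, N4 carries a methyl group and stands between two carbons. One is C9, a methylene end with a formal negative charge. The other is C6, which bears the phenyl group and one hydrogen and is drawn double to N4, the atom with the formal positive charge. In `[CH:7]#[C:5]C`, C5 carries a methyl group, C7 carries the terminal hydrogen, and a triple bond joins the two.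

Now the right side. The product `C[C:5]1=[CH:7][C@@H:6](c2ccccc2)[N:4](C)[CH2:9]1` holds a ring of five atoms and no formal charges. Going round that ring we meet N4, C9, C5, C7 and C6. Two bonds form: C6-C7 and C9-C5. The methylene end C9 is joined to C5, the carbon with the methyl group, and C6 is joined to the terminal carbon C7. C6-N4 drops to a single bond. C7-C5 is drawn triple on the left and double on the right. C6 ends up bonded to N4, C7, the phenyl group and one hydrogen.

We take the path from that left side to that right side, and we need two conventions for the walk. What follows is electronic energy at B3LYP-D3(BJ)/def2-SVP in the gas phase, with each barrier counted from the complex of the two partners, wherever nothing else is named. By bond order is meant the Wiberg bond order in the IAO basis, by charge the IAO charge.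

We look at the pairs C6 with C7 and C9 with C5. The point at 2% of the stretch of the path in which the bonds change has an electronic energy at B3LYP-D3(BJ)/def2-SVP in the gas phase of 2.5 kcal/mol above the complex of the two partners, with 2.73 Å for C6-C7 (bond order 0.06), 2.79 Å for C9-C5 (0.06). The path has a single stage.

Where does the transition state lie? The transition state lies at 28% of the stretch of the path in which the bonds change.

How high is that saddle point? The calculation gives a barrier that comes to 5.4 kcal/mol above the complex of the two partners, in electronic energy at B3LYP-D3(BJ)/def2-SVP in the gas phase. Beside it stands a barrier that comes to 5.6 kcal/mol above the complex of the two partners, in electronic energy at ωB97M-V/def2-TZVP//B3LYP-D3(BJ)/def2-SVP in the gas phase.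

How far have the bond changes come at that saddle point? Judged by how far the bond changes have come at the transition state, 21% on average (under 40% early, over 60% late), the transition state is early; the per cent of the stretch says where it lies on the way, which is another measure.

Now we turn to the same two pairs of carbons, C6 with C7 and C9 with C5, at a second point of the stretch. The point at 75% of the stretch of the path in which the bonds change has an electronic energy at B3LYP-D3(BJ)/def2-SVP in the gas phase of 31.8 kcal/mol below the complex of the two partners, with 1.93 Å for C6-C7 (bond order 0.78), 1.79 Å for C9-C5 (0.84). The point at 75% of that stretch is not the path's end: its energy stands 43.5 kcal/mol above the minimum at the product end of the path. The step has a reaction energy of -75.3 kcal/mol between the minima at the two ends of the path, in electronic energy at B3LYP-D3(BJ)/def2-SVP in the gas phase.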